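In `N#CC[C:8](=[CH2:1])[N-:2][N+:4]#[C:5]c1ccccc1>>N#CC[C:8]1=[N:2][N:4]=[C:5](c2ccccc2)[CH2:1]1` two groups stand next to the reacting atoms: a phenyl ring sits on C5, and a cyanomethyl group sits on C8. C8 also bears the methylene end C1 through a double bond, and it is joined by a single bond to N2, which carries a formal negative charge. N2 is bonded to N4, which carries a formal positive charge, and N4 is tied to C5 by a triple bond. The open chain runs C1, C8, N2, N4, C5, and its two ends are C1 and C5. On the right-hand side these two atoms are bonded, and the five atoms make up a five-membered ring in which neither formal charge remains. The phenyl ring stays on C5 and the cyanomethyl group stays on C8, and the cyano group takes no part in the drawn change. C5-C1 forms. In the drawing, N2-C8 is a double bond on the right-hand side, C5-N4 is a double bond there, and C8-C1 is a single bond.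

The step drawn here, read from left to right, is a 1,5-electrocyclisation of an N-vinyl nitrile imine. Along the path the bonds change in one stage. For what comes next, the level is B3LYP-D3(BJ)/def2-SVP in the gas phase and the energies are given in electronic energy, unless something else is named; a barrier is counted from the minimum at the reactant end of the path. Here bond orders are Wiberg bond orders in the IAO basis.

The bond to look at along the path is C5-C1, between the methylene end and the carbon that bears the phenyl ring: 24% into the stretch of the path in which the bonds change, the electronic energy at B3LYP-D3(BJ)/def2-SVP in the gas phase stands at 17.6 kcal/mol above the minimum at the reactant end of the path; C5-C1 is 2.47 Å long (bond order 0.24). Where does the transition state lie? The transition state comes at 33% of the stretch of the path in which the bonds change. How high does it stand above the reactant end? The calculation gives an 18.2 kcal/mol barrier in electronic energy above the minimum at the reactant end of the path at B3LYP-D3(BJ)/def2-SVP in the gas phase. Beside it stands a 14.7 kcal/mol barrier in electronic energy above the minimum at the reactant end of the path at ωB97M-V/def2-TZVP//B3LYP-D3(BJ)/def2-SVP in the gas phase. How far has the bond change come at that saddle point? Judged by how far the bond change has come at the transition state, 28% (under 40% early, over 60% late), the transition state is early; the per cent of the stretch says where it lies on the way, which is another measure. Where in the stretch does C5-C1 reach the midpoint of its change? C5-C1 reaches half of its change at 49% of the stretch of the path in which the bonds change.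

The same two atoms, C5 and C1, come up again: 75% into the stretch of the path in which the bonds change, the electronic energy at B3LYP-D3(BJ)/def2-SVP in the gas phase stands at 1.3 kcal/mol below the minimum at the reactant end of the path; C5-C1 is 1.91 Å long (bond order 0.82). The point at 75% of that stretch is not the path's end: its energy stands 36.4 kcal/mol above the minimum at the product end of the path. The step has a reaction energy in electronic energy between the minima at the two ends of the path at B3LYP-D3(BJ)/def2-SVP in the gas phase that comes to -37.7 kcal/mol. B3LYP-D3(BJ)/def2-SVP puts this step's reaction energy too high: on the same geometries ωB97M-V/def2-TZVP gives -48.6 kcal/mol.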